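What sits on the reacting atoms before anything moves? The reaction as drawn is `CC(C)/[CH:4]=[S+:2]/[O-:6].c1coc([C:9]#[CH:8])c1>>CC(C)[C@@H:4]1[S:2][O:6][CH:8]=[C:9]1c1ccco1`. C4 carries an isopropyl group and a hydrogen, and it is doubly bonded to S2, which carries O6. C9 carries a furan ring, C8 carries a hydrogen, and a triple bond joins them. As drawn, from left to right, this step is a 1,3-dipolar cycloaddition of a sulfine (a thiocarbonyl oxide) to an alkyne. The new bonds are C4-C9 and O6-C8. C4-S2 drops to a single bond, the triple bond C9-C8 ends as a double bond, and a ring of C4, S2, O6, C8 and C9 closes.

How hard should that be? The forecaster judged sulfines to be weakly reactive dipoles and terminal alkynes to be moderate dipolarophiles. The forecaster reasoned that the isopropyl and furyl groups should raise the barrier over the opposite orientation, since their two carbons bond to each other. How much should the step release? The forecaster reasoned that two pi bonds are traded for two sigma bonds. It expected a strongly downhill step, but it thought the stabilised dipole and the weak sulfur-oxygen bond of the product ring would temper the gain.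

Before any height can be quoted, the terms must be fixed: unless something else is named, an energy here is an electronic energy at ωB97M-V/def2-TZVP on geometries from B3LYP-D3(BJ)/def2-SVP in the gas phase, and a barrier is counted from the separated molecules. The calculation finds a 21.6 kcal/mol barrier in electronic energy above the separated molecules at ωB97M-V/def2-TZVP//B3LYP-D3(BJ)/def2-SVP in the gas phase. The blind forecast of 23.0 kcal/mol for the barrier in electronic energy above the separated molecules at ωB97M-V/def2-TZVP//B3LYP-D3(BJ)/def2-SVP in the gas phase was 1.4 kcal/mol too high, which counts as a hit.

Is that bare electronic figure the whole climb? Zero-point energy is the first thing to ask about, and with it the saddle point comes to a 22.6 kcal/mol barrier in electronic energy with zero-point energy above the separated molecules at ωB97M-V/def2-TZVP//B3LYP-D3(BJ)/def2-SVP in the gas phase. The enthalpy of activation is the difference in enthalpy between the saddle point and the starting molecules, with zero-point energy, thermal energy and the pressure-volume term included. Its value is a 22.2 kcal/mol barrier in enthalpy above the separated molecules at ωB97M-V/def2-TZVP//B3LYP-D3(BJ)/def2-SVP in the gas phase. Free energy needs two further choices, the treatment of low modes and the standard state. The harmonic treatment yields a 35.1 kcal/mol barrier in free energy (harmonic, 1 atm) above the separated molecules at ωB97M-V/def2-TZVP//B3LYP-D3(BJ)/def2-SVP in the gas phase and a 33.2 kcal/mol barrier in free energy (harmonic, 1 M) above the separated molecules at ωB97M-V/def2-TZVP//B3LYP-D3(BJ)/def2-SVP in the gas phase. The other treatment yields a 36.2 kcal/mol barrier in free energy (low modes after Grimme, 1 atm) above the separated molecules at ωB97M-V/def2-TZVP//B3LYP-D3(BJ)/def2-SVP in the gas phase and a 34.3 kcal/mol barrier in free energy (low modes after Grimme, 1 M) above the separated molecules at ωB97M-V/def2-TZVP//B3LYP-D3(BJ)/def2-SVP in the gas phase.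

What happens if the method is questioned while the structures stay put? Keeping the structures of the saddle point and of the minima on both sides as B3LYP-D3(BJ)/def2-SVP gave them, the barrier in electronic energy above the separated molecules in the gas phase is 10.1 kcal/mol at B3LYP-D3(BJ)/def2-SVP, 19.1 kcal/mol at B3LYP/6-31G(d), 18.7 kcal/mol at ωB97X-D/6-311+G(d,p) and 21.6 kcal/mol at ωB97M-V/def2-TZVP. In electronic energy in the gas phase, the change from B3LYP-D3(BJ)/def2-SVP to B3LYP/6-31G(d)//B3LYP-D3(BJ)/def2-SVP raises the barrier, counted from the separated molecules, by 9.0 kcal/mol. Next, in electronic energy in the gas phase, the change from B3LYP-D3(BJ)/def2-SVP to ωB97X-D/6-311+G(d,p)//B3LYP-D3(BJ)/def2-SVP raises the barrier, counted from the separated molecules, by 8.6 kcal/mol.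

Where does the step lead? The path ends with a reaction energy in electronic energy between the minima at the two ends of the path at ωB97M-V/def2-TZVP//B3LYP-D3(BJ)/def2-SVP in the gas phase that comes to -49.8 kcal/mol. The geometry's own method has a reaction energy in electronic energy between the minima at the two ends of the path at B3LYP-D3(BJ)/def2-SVP in the gas phase that comes to -59.9 kcal/mol. The free molecules give a reaction energy in electronic energy between the separate, relaxed molecules of the two sides at ωB97M-V/def2-TZVP//B3LYP-D3(BJ)/def2-SVP in the gas phase that comes to -55.4 kcal/mol. The blind forecast of -38.0 kcal/mol for the reaction energy in electronic energy between the separate, relaxed molecules of the two sides at ωB97M-V/def2-TZVP//B3LYP-D3(BJ)/def2-SVP in the gas phase was 17.4 kcal/mol too high.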